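Which bonds change in the step `[CH3:5][OH:4].C[C@H](C1OCCO1)[CH:3]=[O:1]>>[CH2:5]=[O:4].C[C@H](C1OCCO1)[CH2:3][OH:1]`, and what does its barrier say for a next step of the same class?

Answer: on the left stand two molecules. One is methanol, `[CH3:5][OH:4]`: its carbon, C5, bears three hydrogens, H5 among them, and the oxygen O4, and O4 bears H4. The other, `C[C@@H]([CH:3]=[O:1])C1OCCO1`, is an aldehyde: C3 is double-bonded to O1 and bears one hydrogen and one carbon neighbour. That neighbour is a stereocentre carrying a methyl group, a hydrogen and a carbon of a ring. The ring is five-membered, with three carbons and two oxygens, and the carbon attached to the stereocentre stands between the two ring oxygens. The step drawn here, read from left to right, is an uncatalysed transfer of two hydrogens from an alcohol to a carbonyl group.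

The alcohol here is methanol, and the carbonyl group is the one joining C3 and O1. Two bonds to hydrogen break, H5-C5 and O4-H4, and two form, H5-C3 and H4-O1. H5 thus passes from carbon to carbon, from C5 to C3, and H4 passes from oxygen to oxygen, from O4 to O1. In the same step C5-O4 rises to a double bond and C3-O1 drops to a single bond. The stereocentre, its methyl group and the ring stand on the right as they stand on the left, and C5 keeps its two other hydrogens. New on the right are formaldehyde, `[CH2:5]=[O:4]`, with its double bond between C5 and O4, and the primary alcohol `C[C@@H]([CH2:3][OH:1])C1OCCO1`, in which C3 now bears two hydrogens and O1 bears the former H4.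

Gas phase, electronic energies, barriers from the separated molecules; the geometries come from B3LYP-D3(BJ)/def2-SVP. Between B3LYP/def2-SVP and B3LYP-D3(BJ)/def2-SVP this step's barrier moves by -4.3 kcal/mol: from 23.7 kcal/mol to 19.4 kcal/mol. That move has a median of -4.9 kcal/mol in its class (123 steps computed alike) and runs from -6.3 kcal/mol to -3.9 kcal/mol in eight of ten: this step lies inside that span. In eight of ten or more of these steps the class's median, added to the barrier at B3LYP/def2-SVP, gave the barrier at B3LYP-D3(BJ)/def2-SVP to within 1.4 kcal/mol: on a next step of the class computed alike allow for that much. On this step itself 23.7 kcal/mol with the median added gives 18.8 kcal/mol, 0.6 kcal/mol from the 19.4 kcal/mol at B3LYP-D3(BJ)/def2-SVP: within that allowance; with nothing added the two barriers lie 4.3 kcal/mol apart; this step is itself among the 123 steps counted. On the same geometries the more reliable ωB97M-V/def2-TZVP gives this step a barrier of 28.8 kcal/mol.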